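Which bonds have to be made and broken in `C[CH:3]=[C:4]=O.CC(C)[CH:5]=[C:8]=O>>CC(C)[C@@H:5]1[C:4](=O)[C@@H:3](C)[C:8]1=O`, and what does each molecule on the two sides carry at its reacting atoms?

The step drawn here, read from left to right, is a [2+2] cycloaddition of two ketenes to a cyclobutane-1,3-dione.

C3-C8 forms and C4-C5 forms: these are the two new bonds of the step. No bond breaks outright as drawn; C3-C4 drops to a single bond, and C5-C8 drops to a single bond.

The left side holds two separate ketenes. One is methylketene, `C[CH:3]=[C:4]=O`: the methyl group sits on C3, and C4 is its central carbon, which carries the oxygen. The other is isopropylketene, `CC(C)[CH:5]=[C:8]=O`: the isopropyl group sits on C5, and C8 is its central carbon, which carries the oxygen. C3 and C5 are the substituted ends of their ketenes, and each bears one hydrogen beside its alkyl group.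

The right side holds one molecule, `CC(C)[C@@H:5]1[C:4](=O)[C@@H:3](C)[C:8]1=O`, built on a four-membered carbon ring. Each new bond joins the substituted end of one ketene to the central carbon of the other. C4 and C8 become the two ketone carbons of the ring, and they stand opposite each other. C3 and C5 occupy the other two opposite corners, and the drawing specifies the configuration at both of these stereocentres.

Both reaction energies are taken between the separate, relaxed molecules of the two sides, the reactant side's energy being taken off the product side's; energies, geometries and harmonic frequencies alike come from B3LYP-D3(BJ)/def2-SVP, gas phase; in this class two molecules become one.

A correction of +3.7 kcal/mol leads from this step's reaction energy of -31.0 kcal/mol in electronic energy to -27.3 kcal/mol with zero-point energy.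

Every vibration keeps some energy even at absolute zero, its zero-point energy; two molecules end as one, so free motion has turned into further vibrations, and the product side holds more zero-point energy.

Class aside, over 22,029 computed steps in which two molecules become one, none larger than 28 non-hydrogen atoms, the corrections centre on a median of +4.5 kcal/mol, with four in five between +3.4 kcal/mol and +5.6 kcal/mol; for a similar step of a class not counted here: add 4.5 kcal/mol to its electronic reaction energy; margin 1.1 kcal/mol. That margin comes from the classes counted, most of them cycloadditions, and holds less often outside them.

Within the class, over 52 counted steps, the correction has its median at +3.4 kcal/mol; +3.2 kcal/mol to +3.7 kcal/mol holds four of five; the step told here stands at the upper end of that range.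

The reaction energy with zero-point energy of a further step of this class is estimated by its electronic reaction energy plus 3.4 kcal/mol, the margin being 0.3 kcal/mol, that range's farthest reach from its median; it is the correction's spread that the margin measures: how accurate the reaction energy is at this level is another matter.

For this step the coarser estimate is -26.5 kcal/mol, the computed value -27.3 kcal/mol: 0.8 kcal/mol away, inside the coarser rule's margin of 1.1 kcal/mol.

By the class's median, -31.0 kcal/mol plus 3.4 kcal/mol, the estimate for this step is -27.6 kcal/mol: a gap of 0.3 kcal/mol to the computed -27.3 kcal/mol, inside the class's margin of 0.3 kcal/mol; here the class's rule comes nearer.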